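A: Two bonds are at stake in `C/[N:7]=[C:8](C(F)F)/[CH:9]=[C:3](/C)[O:4][C:6](C)=O>>C[N:7](/[C:8](C(F)F)=[CH:9]\[C:3](C)=[O:4])[C:6](C)=O`: N7-C6 forms and O4-C6 breaks.

B: What is C6 in these structures?

A: C6 is the carbonyl carbon of an acetyl group. On the left it is bonded to O4, the oxygen of an enol ester. On the right it is bonded to N7, an amide nitrogen.

B: How are the two ends connected as drawn?

A: O4 and N7 are linked through C3, C9 and C8, a chain of five atoms counting both ends. So the acetyl group passes from one end of that chain to the other.

B: Can the chain stay as it is drawn on the left?

A: No. On the left N7 has a double bond to C8, and on the right N7-C8 drops to a single bond. C8-C9 rises to a double bond. C9-C3 drops to a single bond. C3-O4 rises to a double bond.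

B: What does that make of C3 and C8?

A: On the left C3 carries its methyl group, a double bond to C9 and the single bond to O4. On the right it is the carbonyl carbon of a ketone, with O4 as its oxygen. C8 starts as the imine carbon and ends as an alkene carbon bonded to N7.

B: And what stays where it is?

A: The methyl group on N7, the methyl group on C3, the difluoromethyl group on C8 and the hydrogen on C9 all keep their atoms. Neither structure bears a formal charge.

B: What does it cost to reach the saddle point between them?

A: No structure was relaxed in a solvent: each number there rests on single points at the gas-phase geometries and is set against the gas phase; energies are electronic, at B3LYP-D3(BJ)/def2-SVP, the barrier counted from the minimum at the reactant end of the path; 0.5 kcal/mol or less counts as about the same. The calculation gives this step a barrier of 7.1 kcal/mol in the gas phase.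

B: In acetonitrile the conductor-like model lowers the barrier by 2.0 kcal/mol and SMD lowers it by 2.0 kcal/mol.

A: In toluene the conductor-like model lowers the barrier by 1.1 kcal/mol and SMD lowers it by 1.1 kcal/mol.

B: In the conductor-like model the barrier comes out 0.9 kcal/mol lower in acetonitrile than in toluene.

A: By charge is meant the IAO charge. The labelled atoms are the imine nitrogen N7, the imine carbon C8, the chain carbons C9 and C3, the enol oxygen O4 and the acetyl carbon C6, and the bonds that change at them are N7-C6, O4-C6, N7-C8, C8-C9, C9-C3 and C3-O4.

B: The labelled atoms bear about as much charge, whatever its sign, at the transition state as at the reactant end of the path.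

A: In every 100 steps computed alike whose labelled atoms bear about as much charge, signs aside, at the transition state, acetonitrile in the conductor-like model lowers the barrier in 48, raises it in 17 and leaves it about the same in 35: this step belongs to the 48 with the lower barrier; in SMD acetonitrile lowers this step's barrier.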